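A: In `CN1[CH2:4][CH:3]=[C:8](c2ccoc2)[CH2:7]1` and `CN1[CH2:4][CH:3]=[CH:8][CH2:7]1` the five-membered ring has one skeleton: a methyl group on the nitrogen, C4 and C7 as the two saturated carbons flanking that nitrogen, and C3 and C8 joined by the double bond.

B: And the change?

A: C8 carries a 3-furyl group in the first and hydrogen in the second. Nothing else differs.

B: Where does that group sit relative to the reacting atoms?

A: C4 gives up H4, C7 gives up H7, and H4-H7 forms in the same step. C8 stands next to C7 and keeps its three neighbours.

B: And the ring?

A: C4-C3 rises to a double bond, C8-C7 rises to a double bond, and C3-C8 drops to a single bond. The products are `Cn1ccc(-c2ccoc2)c1` and `Cn1cccc1`, each beside dihydrogen.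

B: What would one expect of the group from the structures?

A: The forecaster reasoned that the group acts through the π system. The forecaster pictured the furyl ring conjugated with a lone double bond in the reactant and with a developing ring system at the transition state. It expected that to stabilize the transition state slightly more than the reactant. The forecaster mistakenly judged the group remote from the bonds that break, though the group sits on C8, next to the breaking C7-H7 bond. It expected two close barriers, with the 3-furyl member slightly lower.

B: And the barriers?

A: What follows is electronic energy at ωB97M-V/def2-TZVP on geometries from B3LYP-D3(BJ)/def2-SVP in the gas phase wherever nothing else is named, with each barrier counted from the reactant at its lowest located minimum. The blind forecast that the 3-furyl member would have the lower barrier does not hold: the barrier in electronic energy above the reactant at its lowest located minimum at ωB97M-V/def2-TZVP//B3LYP-D3(BJ)/def2-SVP in the gas phase for the hydrogen member, 47.4 kcal/mol, is lower than that for the 3-furyl member, 49.4 kcal/mol.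

B: What separates the two members?

A: The barrier in electronic energy above the reactant at its lowest located minimum at ωB97M-V/def2-TZVP//B3LYP-D3(BJ)/def2-SVP in the gas phase of the 3-furyl member lies 2.0 kcal/mol above that of the hydrogen member.

B: Now the size of that gap.

A: The blind forecast of 1.5 kcal/mol for the gap by which the 3-furyl member would lie below the other, both barriers taken in electronic energy above the reactant at its lowest located minimum at ωB97M-V/def2-TZVP//B3LYP-D3(BJ)/def2-SVP in the gas phase, came out 3.5 kcal/mol too large. For the transition states, the bond orders are of Wiberg's kind, in the IAO basis and the charges are IAO charges, at B3LYP-D3(BJ)/def2-SVP.

B: The group stands next to C7. How far has C7-H7 come, set against H4-C4, in the 3-furyl member?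

A: At the transition state of the 3-furyl member, H4-C4 and C7-H7 are about equally far along.

B: And with hydrogen on C8?

A: At the transition state of the hydrogen member, C7-H7 and H4-C4 are about equally far along.

B: What of the forming bond H4-H7 and the charges on the atoms that move or give up hydrogen, member beside member?

A: The two members are about the same in the share of its change in bond order that H4-H7 has made, the share of its change in bond order that H4-C4 has made, the share of its change in bond order that C7-H7 has made, the charge on H4, the charge on C4, the charge on C7 and the charge on H7, all at the transition state.

B: Where does the saddle point lie on the path?

A: The transition state is central in both members.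

B: Where does each member end?

A: The reaction energy in electronic energy between the separate, relaxed molecules of the two sides at ωB97M-V/def2-TZVP//B3LYP-D3(BJ)/def2-SVP in the gas phase for the 3-furyl member, 7.7 kcal/mol, is higher than that for the hydrogen member, 5.3 kcal/mol.

B: One last look at the two barriers, on the geometries' own footing.

A: The barrier in electronic energy above the reactant at its lowest located minimum at B3LYP-D3(BJ)/def2-SVP in the gas phase for the 3-furyl member, 47.1 kcal/mol, is higher than that for the hydrogen member, 45.2 kcal/mol.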